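`C/[N:7]=[N:5]/[C-:9]=[NH2+].O=[CH:1]O`

Which barrier and which transition state belong to the step that joins N7 to C1 and moves H1 from C1 to C9? The forecaster could see the structures, the bonds that change, the level, the medium and what was asked, and it could see no number of the calculation. Partner A is `C/[N:7]=[N:5]/[C-:9]=[NH2+]`, which bears N5, N7 and C9, and partner B is `O=[CH:1]O`, which bears H1 and C1. In partner A, N5 is bonded to N7 and to C9, N7 carries a methyl group, and C9 is drawn with a formal negative charge beside a positively charged nitrogen. In partner B, C1 bears H1, a hydroxyl group and a carbonyl oxygen. C9-H1 and N7-C1 form, C1-H1 breaks, and N7-N5 drops to a single bond; with the product written without formal charges, N5-C9 rises to a double bond and the bond from C9 to its other nitrogen drops to a single bond.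

The forecaster pictured a concerted addition of the carbon-hydrogen bond of partner B across N7 and C9. It reasoned that H1 would travel to C9 as a hydride-like unit and that N7 would attack C1. The forecaster argued that the iminium group on C9 should make C9 a good hydride acceptor, a premise that is probably mistaken, since that group is in effect an amino group donating its lone pair to a carbene-like C9. It also thought that the oxygens on C1 should make C1 electrophilic toward N7. The forecaster judged both halves of the reorganization to be electronically reasonable, but it expected the strength of the bond to H1 to keep the barrier from being low. It placed its estimate by comparison, and the forecaster reasoned that the barrier should lie below that of a typical uncatalysed insertion and well above that of a simple dipolar cycloaddition. For the geometry, the forecaster reasoned that H1 should stand roughly midway between C1 and C9 at the transition state. It expected N7-C1 to be less advanced, since the hydride shift should lead and the nitrogen attack should follow. The forecaster concluded that N7-C1 would stay only somewhat behind C9-H1, and it inferred that the transition state would sit near the middle of the path.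

Now to the energies: barriers are counted from the complex of the two partners; unless something else is named they are given in electronic energy, in the gas phase, at ωB97M-V/def2-TZVP//B3LYP-D3(BJ)/def2-SVP. The climb from the complex is the first thing to settle, and the calculation gives a barrier in electronic energy above the complex of the two partners at ωB97M-V/def2-TZVP//B3LYP-D3(BJ)/def2-SVP in the gas phase that comes to 24.7 kcal/mol. The blind forecast of 29.0 kcal/mol for the barrier in electronic energy above the complex of the two partners at ωB97M-V/def2-TZVP//B3LYP-D3(BJ)/def2-SVP in the gas phase lies 4.3 kcal/mol over the calculated value. For the step as a whole there is a reaction energy in electronic energy between the minima at the two ends of the path at ωB97M-V/def2-TZVP//B3LYP-D3(BJ)/def2-SVP in the gas phase that comes to -58.3 kcal/mol. Of the two frontier orbital pairings, the gap from the HOMO of partner B to the LUMO of partner A at B3LYP-D3(BJ)/def2-SVP, 7.3 eV, is larger than the gap from the HOMO of partner A to the LUMO of partner B at B3LYP-D3(BJ)/def2-SVP, 5.7 eV.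

The geometry comes next, starting from the bond that breaks. Partner B brings C1-H1 at 1.12 Å at the reactant end of the path, and the optimised saddle point has C1-H1 at 1.29 Å at the transition state. The new bond to hydrogen ends with C9-H1 at 1.10 Å at the product end of the path, and the saddle point has C9-H1 at 1.49 Å at the transition state. The forecast of 1.45 Å for C9-H1 is 0.04 Å shorter than the calculated value and counts as a hit. The new bond between nitrogen and carbon ends with N7-C1 at 1.40 Å at the product end of the path, and the saddle point has N7-C1 at 2.05 Å at the transition state. Concerning that distance, the forecast of 1.95 Å for N7-C1 is 0.10 Å shorter than the calculated value and counts as a hit.

The remaining question is where on the path the saddle point stands. For the terms used here, by bond order is meant the Wiberg bond order in the IAO basis, by charge the IAO charge, at B3LYP-D3(BJ)/def2-SVP. The structure carries a C9-H1 bond order of 0.34 at the transition state, an N7-C1 bond order of 0.34 and a C1-H1 bond order of 0.57. The bond between the two nitrogens stands at an N7-N5 bond order of 1.40. C9-H1 has covered 37% of the way to its product bond order, and N7-C1 has covered 32% of the way to its product bond order. For the bond that breaks, C1-H1 has covered 36% of the way to its product bond order. The three forming and breaking bonds have made 35% of their change in bond order on average. The same structure has a synchronicity of 0.95 at the transition state. The blind forecast that the transition state would be central does not hold: the transition state is early.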